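Which ring of atoms holds the bonds that change? At the saddle point of `[CH2:8]=[CH:6][CH:1]=[O:4].CCO[CH:2]=[CH2:5]>>CCO[C@@H:2]1[O:4][CH:1]=[CH:6][CH2:8][CH2:5]1` the reacting atoms form a ring of six: C8, C6, C1, O4, C2 and C5. The transition state is exo.

The step drawn here, read from left to right, is a hetero-Diels-Alder reaction of a heterodiene with an alkene.

What are the two molecules? The heterodiene is an unsaturated aldehyde: C8, a methylene end, is double-bonded to C6, C6 is singly bonded to C1, and C1 is double-bonded to O4. In the alkene, C2 bears the ethoxy group and is double-bonded to C5, a methylene end.

Which bonds change? C8-C5 forms and O4-C2 forms. C8-C6 drops to a single bond, C1-O4 drops to a single bond, C5-C2 drops to a single bond, and C6-C1 rises to a double bond.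

What is new in the product? `CCO[C@H:2]1[CH2:5][CH2:8][CH:6]=[CH:1][O:4]1` has a ring of six atoms, five carbons and O4, and C2 now bears both O4 and the ethoxy group.

One level throughout, B3LYP-D3(BJ)/def2-SVP, gas phase, geometries and harmonic frequencies included; in this class two molecules meet at the saddle point; each barrier is taken from the separated molecules. The energy that vibrations keep at absolute zero, the zero-point energy, differs between starting point and saddle point: that difference is added to the electronic barrier.

+2.0 kcal/mol: that is the correction of this step, whose barrier is 11.0 kcal/mol in electronic energy and 13.0 kcal/mol with zero-point energy.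

In the 153 steps counted for this class the median correction is +1.7 kcal/mol, four in five from +1.4 kcal/mol to +2.0 kcal/mol; this step's correction lies at the upper end of that range.

On a further step of the class add 1.7 kcal/mol to the electronic barrier and keep a margin of 0.3 kcal/mol: that held in at least four of five counted steps. Here: 11.0 kcal/mol plus 1.7 kcal/mol makes 12.7 kcal/mol, against 13.0 kcal/mol computed: 0.3 kcal/mol apart, inside the margin. With the geometries unchanged, a better level, ωB97M-V/def2-TZVP, gives this step an electronic barrier of 18.6 kcal/mol.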